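On seeing `c1c(-c2ncc(cc2)[CH:2]=[O:10])ccc2c1cc[nH]2.C1CCC[CH:6]=[C:7]1[N:5]1[C@@H](CCC1)[C:3]([OH:4])=O>>c12c(cc(cc2)-c2ncc([C@H:2]([C@@H:6]3/[C:7](=[N+:5]4\[C@@H](CCC4)[C:3](=O)[O-:4])CCCC3)[OH:10])cc2)cc[nH]1`, the first thought went to a new bond between two carbons. The step is an addition of a proline enamine to an aldehyde. The forecaster reasoned that C6 would attack C2 and that H4 would move from the acid to O10 in one asynchronous event. It reasoned that the gas phase would tolerate neither a free alkoxide nor separated charges without the acid's help.

What has to be known first is the height of the barrier. The forecaster reasoned that the pyridine ring would withdraw electron density from the aldehyde. It thought the enamine would be a strong donor, and it judged that both factors would keep the barrier down. What stands against that? The forecaster argued that the weak contact from the acid to the carbonyl oxygen would be partly lost. It reasoned that charge separation would build up in the gas phase, and it assumed that the ordering of the two partners would cost energy.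

Next, the geometry: how far apart should the atoms be at the saddle point? The forecaster reasoned that the product would be of no special stability in the gas phase, so the transition state should not be very early. It expected C2-C6 to have the length typical of an enamine adding to an activated carbonyl. The forecaster argued that O10 would become strongly basic and would pull H4 toward it. It concluded that H4-O4 should be clearly stretched, with the proton close to shared between the two oxygens.

What can test all this? The source of energies and structures is OrbMol v2 (a neural network potential). Values are gas-phase electronic energy, counted from the partners' complex.

How do the two sides compare in energy? This step has a 2.0 kcal/mol reaction energy between the minima at either end. And how high is the climb to the saddle point? The calculation arrives at a barrier that comes to 19.0 kcal/mol. The blind forecast of 11.0 kcal/mol for the barrier turned out 8.0 kcal/mol too low. The start is one located arrangement of the partners, in one conformer, which need not be the lowest.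

What does that saddle point look like? One has to ask how each bond stands there. The bond orders are Wiberg's, from GFN2-xTB. Around the new bond, the structure carries a C2-C6 bond order of 0.43 in the transition structure, with a C7-C6 bond order of 1.32 and an N5-C7 bond order of 1.38 beside it. At the two oxygens, the same structure has an O10-C2 bond order of 1.39 and an O4-C3 bond order of 1.26. For the proton, the computed values are an H4-O4 bond order of 0.61 and an O10-H4 bond order of 0.22.

Which lengths go with these values? In the product, the new bond has a C2-C6 distance of 1.56 Å at the product end, and the saddle point shows C2-C6 measuring 1.98 Å at the transition state. The guess of 2.00 Å for C2-C6 was 0.02 Å too long.

That leaves the proton, and two distances have to be known for it. The saddle point has O10-H4 at 1.39 Å at the saddle point, and the product has an O10-H4 length of 0.99 Å in the path's last minimum. On the acid's side, the reactant shows H4-O4 of length 0.98 Å at the reactant end of the path, and the saddle point shows H4-O4 of length 1.06 Å at the transition state. The forecast of 1.20 Å for H4-O4 was 0.14 Å too long. The potential was fitted to ωB97M-V/def2-TZVPD. A correction fitted to DFT on steps of this kind lowered the energy of the saddle point by three tenths of a kcal/mol. Zero-point energy is left out of the electronic energies, and a hydrogen moves in this step.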